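`N#CC[N:7]=[N+:3]=[N-:1].O=[N+]([O-])[CH:5]=[CH2:6]`

The ring to keep an eye on has five atoms: N7, N3 and N1 from the azide, C5 and C6 from the alkene. The azide is `N#CC[N:7]=[N+:3]=[N-:1]`. N7 is the nitrogen that carries the cyanomethyl group, N3 is the middle nitrogen with the formal positive charge, and N1 is the terminal nitrogen with the formal negative charge. The alkene is `O=[N+]([O-])[CH:5]=[CH2:6]`, where C5 bears the nitro group and C6 is the methylene end. The product is `N#CC[N:7]1[N:3]=[N:1][C@H:5]([N+](=O)[O-])[CH2:6]1`, a ring that holds three nitrogens and two carbons.

Reading the drawings against each other, two bonds form. N7-C6 is a new bond between the substituted nitrogen and the methylene carbon. N1-C5 is a new bond between the terminal nitrogen and the nitro-bearing carbon. Inside the alkene, C6-C5 drops to a single bond, and inside the azide N7-N3 drops to a single bond as well.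

That leaves the things a drawing cannot tell me. How long are the two forming bonds at different places on the way? Where on the path does the transition state lie? How high is the barrier? And does the ring close in one go, or is there a stop along the way?

Two conventions are needed to follow the path. For the bonds, charges are IAO charges and bond orders are Wiberg bond orders in the IAO basis. For the energies, unless something else is named, an energy here is an electronic energy at B3LYP-D3(BJ)/def2-SVP in the gas phase, and a barrier is counted from the complex of the two partners.

I start at the reactant end, looking at the two gaps that have to close, nitrogen to carbon on each side of the ring. In the calculation, 3% into the stretch of the path in which the bonds change, the electronic energy at B3LYP-D3(BJ)/def2-SVP in the gas phase stands at 7.2 kcal/mol above the complex of the two partners; N7-C6 is 2.47 Å long (bond order 0.08), N1-C5 is 2.72 Å long (0.04).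

The next thing to look at is the same pair of distances close to the top of the profile, and the bond orders that go with them. There, 50% into that stretch the energy stands at 17.2 kcal/mol; N7-C6 is 1.97 Å long (bond order 0.47), N1-C5 is 2.20 Å long (0.35).

Where is the top itself? The computed path says that the transition state lies at 46% of the stretch of the path in which the bonds change. In terms of the bonds, judged by how far the bond changes have come, the transition state is early.

How far along does each new bond reach its midpoint? For the bond to the methylene carbon, N7-C6 is half changed at 51% of the stretch of the path in which the bonds change. For the bond to the nitro-bearing carbon, N1-C5 is half changed at 61% of that stretch.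

As for a stop on the way, the path has a single stage.

What remains is the height of the climb. The path's own profile gives a barrier of 17.4 kcal/mol in electronic energy above the complex of the two partners at B3LYP-D3(BJ)/def2-SVP in the gas phase. A single-point energy on the same geometries yields a barrier of 20.6 kcal/mol in electronic energy above the complex of the two partners at ωB97M-V/def2-TZVP//B3LYP-D3(BJ)/def2-SVP in the gas phase.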